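Look at this step with me, class: `n1cc(C(=O)N[C@H](C)C2CCCCC2)[cH:7][cH:9][c:3]1OCc1cccc(c1)F.[CH3:8]>>c1(CO[C:3]2N=CC(=[CH:7][C@@H:9]2[CH3:8])C(N[C@H](C)C2CCCCC2)=O)cc(F)ccc1`. The forecaster pictured a small, reactive, nearly neutral radical coming up to a ring carbon. The step is an addition of a small carbon radical to a carbon of a six-membered aromatic ring.

What can you read off the drawings? In the substrate, C9 carries a hydrogen and stands between C3 and C7, and C3 carries the oxygen of the fluorobenzyloxy group. In the product, C9 bears the methyl group as well, and C9-C8 is the new bond. C9-C3 and C7-C9 are ring bonds in the substrate, and each turns into a single bond in the product as drawn.

How high should the barrier be? The forecaster reasoned that such a radical would meet the ring at an early transition state with a long forming bond. It reasoned that the barrier should resemble that for adding methyl to benzene. The forecaster argued that the strong new sigma bond would offset the cost of disturbing the aromatic ring. What about the substituents? The forecaster expected the alkoxy oxygen and the ring nitrogen to give slight help by sharing the spin, but it was mistaken about the nitrogen, which is meta to C9, whereas the ring's spin falls on the ortho and para carbons. The carbonyl group should add only a mild inductive effect. The forecaster judged C9 electron-rich through donation from the alkoxy group, which would slightly disfavour even a weakly nucleophilic radical. The forecaster concluded that these effects would largely cancel. For the forming bond, the forecaster assumed a length typical of early methyl additions to arenes.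

Now to the numbers. Before any energy, a word on their meaning: the zero is the isolated molecules, with gas-phase electronic energy. Behind energies and structures stands OrbMol v2, a neural network potential.

So how high is the climb? You get a 6.9 kcal/mol barrier. The blind guess of 8.5 kcal/mol for the barrier came out 1.6 kcal/mol too high. One starting conformer lies behind the barrier.

And the energy of the whole step? Here the calculation gives a -21.0 kcal/mol reaction energy between the isolated, relaxed molecules of the two sides.

Take the two ring bonds now: you read C9-C3 at 1.40 Å at the reactant end and C7-C9 at 1.37 Å at the reactant end. Beside them stand C9-C3 at 1.42 Å in the transition structure and C7-C9 at 1.40 Å in the transition state. Then you find C9-C3 at 1.50 Å at the end of the path, C7-C9 at 1.50 Å at the product end of the path and C9-C8 at 1.54 Å at the path's product end.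

What about the new bond in the saddle structure? The computed geometry shows C9-C8 of length 2.21 Å at the saddle. The forecast of 2.30 Å for C9-C8 was 0.09 Å too long. The potential imitates ωB97M-V in def2-TZVPD. To agree with DFT on like steps, the energy of the separated reactants was raised by four tenths of a kcal/mol.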